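`O=[C:1]([CH:6]=[N+:4]=[N-:2])[CH2:5]C1CC1`

Which bonds have to be made and broken, and what becomes of C5-C6, C5-C1 and C6-N4? Look at the step: `O=[C:1]([CH:6]=[N+:4]=[N-:2])[CH2:5]C1CC1>>[N:2]#[N:4].O=[C:1]=[CH:6][CH2:5]C1CC1`. The step drawn here, read from left to right, is a Wolff rearrangement.

On the left you have one molecule, a diazo ketone with C1 as its carbonyl carbon. Its diazo unit runs from C6 through N4 to N2, with a formal plus charge on N4 and a formal minus charge on N2. And on the right? You have two molecules: dinitrogen, made of the atoms N2 and N4, and a ketene, with C1 at its centre, carrying the oxygen. Neither of them bears a formal charge. Now the bonds. C5-C1 breaks, C6-N4 breaks, and C5-C6 forms as the new bond. C1-C6 rises to a double bond, and N4-N2 rises to a triple bond. What sits at the reacting atoms? C5 is a methylene carbon bearing a cyclopropyl group, a three-membered ring, and C6 bears one hydrogen.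

The level is B3LYP-D3(BJ)/def2-SVP in the gas phase, for geometries and harmonic frequencies too; a reaction energy here is the product side's energy less the reactant side's, taken between the separate, relaxed molecules of the two sides; the class is one in which one molecule becomes two. This step's reaction energy is -22.2 kcal/mol in electronic energy and -24.9 kcal/mol with zero-point energy: a correction of -2.7 kcal/mol. Every vibration keeps some energy even at absolute zero, its zero-point energy; one molecule ends as two, so some vibrations have turned into free motion, and the product side holds less zero-point energy. Whatever the class, over 8,144 computed steps in which one molecule becomes two, the largest with 24 non-hydrogen atoms, the middle one of the corrections is -3.8 kcal/mol; four in five stay between -5.0 kcal/mol and -2.4 kcal/mol; so a step of no known class is estimated by its electronic reaction energy less 3.8 kcal/mol, with 1.4 kcal/mol as the margin. The 110 steps counted for this class have their median correction at -2.9 kcal/mol, and four in five of the corrections lie between -3.0 kcal/mol and -2.7 kcal/mol; this step lies at the upper end of that range. The finer rule puts the reaction energy with zero-point energy of a further step of the class at its electronic reaction energy less 2.9 kcal/mol, margin 0.2 kcal/mol (how far that range reaches from its median); such a margin covers the correction alone and says nothing of how accurate either reaction energy is. On this step the coarser rule gives -26.0 kcal/mol against -24.9 kcal/mol computed: 1.1 kcal/mol apart, inside the coarser rule's margin of 1.4 kcal/mol. With the class's median instead, -22.2 kcal/mol less 2.9 kcal/mol makes -25.1 kcal/mol, 0.2 kcal/mol away from the computed -24.9 kcal/mol, inside the class's margin of 0.2 kcal/mol; the nearer estimate is the class's. On the same geometries the more reliable ωB97M-V/def2-TZVP gives this step an electronic reaction energy of -33.3 kcal/mol.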